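`C[c:6]1[n:3][n:8][cH:9][n:10][n:5]1.C[C:2](C)=[CH2:7]>>C[C@:6]12[N:3]=[N:8][C@H:9]([N:10]=[N:5]1)[C:2](C)(C)[CH2:7]2`

`C[c:6]1[n:3][n:8][cH:9][n:10][n:5]1.C[C:2](CO)=[CH2:7]>>C[C@@:6]12[N:3]=[N:8][C@@H:9]([N:10]=[N:5]1)[C@@:2](C)(CO)[CH2:7]2`

The pair shown is made of two reactions of a single class: each time, from left to right as drawn, a Diels-Alder reaction of an azine with an alkene or allene.

Both reactions start from the same azine on the left-hand side: a ring of four nitrogens and two carbons, with a methyl group on C6 and a hydrogen on C9. Beside it stands an alkene whose end carbon, C7, is double-bonded to C2. The right-hand side of each reaction is a single molecule, a bicycle with C6 and C9 as its bridgeheads. Three bridges link them: N3-N8, N5-N10 and C7-C2. No atom leaves. The right-hand side has two carbon-carbon bonds that the left-hand side lacks, C6-C7 and C9-C2. C7-C2 drops to a single bond. C6-N3, C6-N5, N8-C9 and N10-C9 each drop to a single bond, and N3-N8 and N5-N10 each rise to a double bond.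

The one change between the partners is on C2. In the methyl member, C2 carries two methyl groups. In the hydroxymethyl member, one of these is a hydroxymethyl group. The changed group sits directly on C2, an atom whose bonds change, on both sides of the reaction. On the right-hand side, that carbon is bonded to C9 and C7. The oxygen of the hydroxymethyl group stands two bonds from C2.

Right-hand side less left-hand side, taken between the separate, relaxed molecules of the two sides: that is either member's reaction energy; reactants and products keep the structures optimised at B3LYP-D3(BJ)/def2-SVP, at whichever level their energy is computed; only the level changes; the reaction energies stay electronic and in the gas phase; lower means further towards the negative; at 1.0 kcal/mol or less apart, two reaction energies are too close to call.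

Taken at B3LYP-D3(BJ)/def2-SVP, the reaction energy is -21.1 kcal/mol in the methyl member's case and -24.4 kcal/mol in the hydroxymethyl member's, so that the hydroxymethyl member lies 3.3 kcal/mol lower.

The methyl member's reaction energy at B3LYP-D3(BJ)/def2-TZVP amounts to -15.6 kcal/mol, the hydroxymethyl member's to -17.6 kcal/mol; the difference comes to 2.0 kcal/mol, and the lower value belongs to the hydroxymethyl member.

Subtracting the methyl member's reaction energy from the hydroxymethyl member's gives the energy of a formal exchange: the hydroxymethyl member's reaction forwards, the methyl member's backwards.

Putting B3LYP-D3(BJ)/def2-TZVP in place of B3LYP-D3(BJ)/def2-SVP shifts the methyl member's reaction energy by +5.5 kcal/mol and the hydroxymethyl member's by +6.8 kcal/mol; the difference between the two changes by 1.3 kcal/mol, from -3.3 kcal/mol to -2.0 kcal/mol.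

In this class, where 319 pairs of 277 reactions are counted, a reaction energy shifts by 5.9 kcal/mol in the median, a difference by 0.6 kcal/mol (sizes only); eight in ten differences change by 1.2 kcal/mol at most; ranking is possible at B3LYP-D3(BJ)/def2-SVP for 233 pairs: at B3LYP-D3(BJ)/def2-TZVP the ranking comes out the same in 206, opposite in none, too close to call in 27; the pairs counted for the class include this pair.

Looking ahead to the next pair of this class, take the difference as it stands at B3LYP-D3(BJ)/def2-SVP and use that value at B3LYP-D3(BJ)/def2-TZVP: eight pairs out of ten stay within 1.2 kcal/mol; the ranking is kept in 206 of 233 ranked pairs; a difference changes by 0.6 kcal/mol in the median, a reaction energy on its own shifts by 5.9 kcal/mol: at least twice as much; the 1.2 kcal/mol reflects how the differences scatter, not how accurate either level is.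

This pair's own difference changes by 1.3 kcal/mol between the two settings, outside the rule's 1.2 kcal/mol; at B3LYP-D3(BJ)/def2-SVP as at B3LYP-D3(BJ)/def2-TZVP, the lower reaction energy belongs to the hydroxymethyl member.

How often such an estimate holds was counted on some computed cases of the class; for further cases it may hold less often.

For steps of this kind the more reliable ωB97M-V/def2-TZVP puts the reaction energy about 10 kcal/mol lower than B3LYP-D3(BJ)/def2-TZVP does.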